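What could the forecaster see, and what not? It saw the drawn structures, the list of bonds that change, and the level and medium of the calculation. It saw no number. The reactant is `[H]/N=[C:5](\C)[CH:2](N)[CH2:6][OH:4]`, and the two products are `N[CH:2]=[CH2:6]` and `[H]/N=[C:5](\C)[OH:4]`.

What do the drawings alone say? In the reactant the hydroxyl oxygen O4 is bonded to the methylene carbon C6. C6 is bonded to C2, which bears an amino group, and C2 is bonded to the imine carbon C5. Between reactant and products C5-O4 forms, C2-C5 breaks and C6-O4 breaks. In the drawn product C2-C6 rises to a double bond. The four atoms C5, C2, C6 and O4 make up a ring of four at the transition state.

How high did the forecaster put the barrier? The forecaster reasoned that a ring of four with three bonds changing at once should be costly. It reasoned that the imine carbon would take up the oxygen lone pair readily, and that the imine nitrogen could absorb the density that comes with it. The forecaster thought that the amino group on C2 would support positive character there and would help the new double bond into being. The forecaster concluded that this push and pull should bring the cost down from what a plain hydrocarbon would need.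

Where did it put the transition state? The forecaster judged bond making and bond breaking at oxygen to be fairly balanced, and it expected an energy change of no great size. The forecaster inferred a central transition state. It expected both bonds to oxygen to be stretched there, and it guessed the forming one to be the longer of the two.

What does the saddle point look like? The calculation gives 1.56 Å for C5-O4 and 1.85 Å for C2-C5 and 1.88 Å for C6-O4 at the transition state.

How far has each bond changed there? A word on the quantities: charges are IAO charges and bond orders are Wiberg bond orders in the IAO basis, at B3LYP-D3(BJ)/def2-SVP on the data set's geometries. On the forming bond: C5-O4 stands at 66% of its change in bond order at the transition state. On the two breaking bonds: C2-C5 stands at 42% of its change in bond order, and C6-O4 stands at 54% of its change in bond order. Across the three: the three forming and breaking bonds have made 54% of their change in bond order on average. The calculation also gives a C2-C6 bond order of 1.22 and a synchronicity of 0.89 at the transition state.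

What are the energies? For what comes next, the level is B3LYP-D3/TZVP in the gas phase and the energies are given in electronic energy, unless something else is named; a barrier is counted from the reactant as the data set optimised it on its own. The energies are the RGD1 data set's own, at B3LYP-D3/TZVP; the set assigned the saddle point to this reaction with a trained classifier and reports no path followed from it at a DFT level; bond orders and charges are ours, at B3LYP-D3(BJ)/def2-SVP on the data set's geometries. The calculation gives a barrier in electronic energy at B3LYP-D3/TZVP in the gas phase (above the reactant as the data set optimised it on its own) that comes to 73.8 kcal/mol. For the two sides it gives a reaction energy of 6.2 kcal/mol in electronic energy at B3LYP-D3/TZVP in the gas phase (between the molecules of the two sides, each as the data set optimised it on its own). For the way back it gives a reverse barrier of 67.5 kcal/mol in electronic energy at B3LYP-D3/TZVP in the gas phase (above the separate products, each as the data set optimised it on its own).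

What became of each item? On the barrier: the blind forecast of 52.0 kcal/mol for the barrier in electronic energy at B3LYP-D3/TZVP in the gas phase (above the reactant as the data set optimised it on its own) came out 21.8 kcal/mol too low. On the place of the saddle point: the blind forecast that the transition state would be central holds: the saddle point is central. On the forming bond: the blind forecast of 2.00 Å for C5-O4 at the transition state came out 0.44 Å too long. On the breaking bond to oxygen: the forecast of 1.92 Å for C6-O4 came out 0.04 Å too long, which counts as a hit.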